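Question: for the step `COC(C)(C)[C:7]#[CH:4].C1CO[BH:9]O1>>COC(C)(C)/[CH:7]=[CH:4]/[B:9]1OCCO1`, where does the transition state lie on the path, how high is the barrier, and how do the three changing bonds stand on either side of it?

Answer: two bonds have to be made, C4-B9 and C7-H9, and one has to be broken, B9-H9. C4-C7 is drawn triple on the left and double on the right. The alkyne `[CH:4]#[C:7]C(C)(C)OC` ends in C4, which carries one hydrogen, and C7 is joined to a carbon bearing a methoxy group and two methyl groups. The borane `[BH:9]1OCCO1` is a five-membered ring of one boron, two oxygens and two carbons. Its boron, B9, carries H9 and is bonded to both ring oxygens. In `COC(C)(C)/[CH:7]=[CH:4]/[B:9]1OCCO1`, B9 stands on C4 and the former H9 stands on C7. That drawing has B9 and the carbon on C7 trans across C4-C7, which puts B9 and H9 on one side. The ring and the methoxy-bearing carbon are drawn alike on both sides of the arrow. The step drawn here, read from left to right, is a hydroboration of an alkyne by a free monomeric borane, boron and hydrogen adding to one side over four centres.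

To put numbers on this path, note that energies are given in electronic energy at B3LYP-D3(BJ)/def2-SVP in the gas phase and a barrier is counted from the complex of the two partners, unless something else is named, and bond orders are Wiberg bond orders in the IAO basis. The path has a single stage.

How far apart do C4 and B9, and C7 and H9, stand near the opening of the stretch in which the bonds change, and what is the energy there? 2% of the way along the stretch of the path in which the bonds change, the electronic energy at B3LYP-D3(BJ)/def2-SVP in the gas phase lies 21.7 kcal/mol above the complex of the two partners; C4-B9 measures 2.37 Å (bond order 0.13), C7-H9 measures 2.30 Å (0.00), B9-H9 measures 1.20 Å (0.93).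

Where does the transition state lie? The transition state is reached at 38% of the stretch of the path in which the bonds change. Judged by how far the bond changes have come at the transition state, 33% on average (under 40% early, over 60% late), the transition state is early; the per cent of the stretch says where it lies on the way, which is another measure.

How high is the barrier? The calculation gives a barrier of 38.4 kcal/mol at B3LYP-D3(BJ)/def2-SVP in the gas phase, in electronic energy, above the complex of the two partners. Beside it stands a barrier of 37.4 kcal/mol at ωB97M-V/def2-TZVP//B3LYP-D3(BJ)/def2-SVP in the gas phase, in electronic energy, above the complex of the two partners.

What lengths and bond orders do C4-B9, C7-H9 and B9-H9 have towards the close of that stretch, and how does the energy stand there? 99% of the way along the stretch of the path in which the bonds change, the electronic energy at B3LYP-D3(BJ)/def2-SVP in the gas phase lies 12.3 kcal/mol below the complex of the two partners; C4-B9 measures 1.53 Å (bond order 0.96), C7-H9 measures 1.10 Å (0.88), B9-H9 measures 1.99 Å (0.04).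

The path goes on beyond the point at 99% of that stretch: the energy there is still 31.6 kcal/mol above the minimum at the product end of the path. The step as drawn has a reaction energy of -43.9 kcal/mol at B3LYP-D3(BJ)/def2-SVP in the gas phase, in electronic energy, between the minima at the two ends of the path.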